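`c1n[cH:1][n:9][n:2][cH:3]1.FC(F)(F)c1cccc(C[C:8]#[CH:5])c1`

Four bonds to settle. C3-C5 and C1-C8 have to form, and C3-N2 and N9-C1 have to break, in `c1n[cH:1][n:9][n:2][cH:3]1.FC(F)(F)c1cccc(C[C:8]#[CH:5])c1>>FC(F)(F)c1cccc(C[c:8]2[cH:1]nc[cH:3][cH:5]2)c1.[N:2]#[N:9]`.

I read the partners one at a time. `c1n[cH:1][n:9][n:2][cH:3]1` is a six-membered ring with three nitrogens. N2 and N9 are bonded to each other, C3 sits on N2, and C1 sits on N9. An unlabelled carbon and an unlabelled nitrogen link C3 and C1 on the other side of the ring. `FC(F)(F)c1cccc(C[C:8]#[CH:5])c1` carries a triple bond between C8 and C5. C5 holds a hydrogen. C8 holds a methylene group, and that group joins a benzene ring with a trifluoromethyl group.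

The drawing pairs the atoms for me. C5 goes to C3, and C8 goes to C1. Each of C3 and C1 trades its bond to a ring nitrogen for a bond to an alkyne carbon. The right side shows N2 and N9 as `N#N`. C1, C3, C5 and C8 all stand in one new six-membered ring, `FC(F)(F)c1cccc(Cc2cccnc2)c1`, with one nitrogen in it.

Four things are open: where the saddle point sits, how far the bonds have come there, how high it stands, and in what sequence the bonds move. I name the step as drawn. As drawn, from left to right, this step is a Diels-Alder reaction of a triazine or pyridazine with an alkyne in which dinitrogen leaves in the same kinetic step. From the saddle point the path followed at this level leads down to the aromatic ring and dinitrogen and passes the bicyclic adduct's geometry without stopping at a minimum.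

I follow the path from the reactant end. The path runs in two stages through a single transition state, with no minimum between them. Where does the transition state lie? The transition state lies at 18% of the stretch of the path in which the bonds change.

I need a yardstick for the bonds. Bond orders are Wiberg bond orders in the IAO basis and charges are IAO charges. How far have the four bonds come at that saddle point? Early or late is judged here by the bond orders: on average the four forming and breaking bonds have come 20% of their way at the transition state (early under 40%, late over 60%), which makes it early; the place on the way, in per cent of the stretch, is a second measure.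

Now the height. What follows is electronic energy at B3LYP-D3(BJ)/def2-SVP in the gas phase, with each barrier counted from the complex of the two partners, wherever nothing else is named. How high is the climb? I get a 28.4 kcal/mol barrier at B3LYP-D3(BJ)/def2-SVP in the gas phase, in electronic energy, above the complex of the two partners. Right beside it stands a 29.7 kcal/mol barrier at ωB97M-V/def2-TZVP//B3LYP-D3(BJ)/def2-SVP in the gas phase, in electronic energy, above the complex of the two partners.

Next, the sequence. Do the two new bonds change together or one after the other? Along the path C3-C5 and C1-C8 change together. I pin down C3-C5 and C1-C8. C3-C5 has made half of its change by 31% of the stretch of the path in which the bonds change, and C1-C8 has made half of its change by 34% of that stretch.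

I look at C3-N2 and N9-C1 now. 51% into the stretch of the path in which the bonds change, the electronic energy at B3LYP-D3(BJ)/def2-SVP in the gas phase stands at 19.3 kcal/mol below the complex of the two partners; C3-C5 is 1.53 Å long (bond order 1.00), C1-C8 is 1.54 Å long (0.97), C3-N2 is 1.55 Å long (0.89), N9-C1 is 1.53 Å long (0.89). Do these two change together or one after the other? Along the path C3-N2 and N9-C1 change together. I pin them down as well. C3-N2 has made half of its change by 64% of the stretch of the path in which the bonds change, and N9-C1 has made half of its change by 65% of that stretch.

How do C3-C5 and C3-N2 stand in sequence? Along the path C3-C5 changes before C3-N2. And C1-C8 against N9-C1? Along the path C1-C8 changes before N9-C1.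

I go back to C3-N2 and N9-C1. 100% into the stretch of the path in which the bonds change, the electronic energy at B3LYP-D3(BJ)/def2-SVP in the gas phase stands at 67.9 kcal/mol below the complex of the two partners; C3-C5 is 1.41 Å long (bond order 1.38), C1-C8 is 1.41 Å long (1.31), C3-N2 is 2.36 Å long (0.07), N9-C1 is 2.33 Å long (0.08). The point at 100% of that stretch is not the path's end: its energy stands 25.6 kcal/mol above the minimum at the product end of the path. The calculation gives a reaction energy of -93.5 kcal/mol at B3LYP-D3(BJ)/def2-SVP in the gas phase, in electronic energy, between the minima at the two ends of the path.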